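Question: in the step `CC(=O)C[S:7][O:9][CH2:8][C:5]#[CH:6]>>CC(=O)C[S@:7]([CH:6]=[C:5]=[CH2:8])=[O:9]`, which bonds are made and broken, and how does its barrier stand among the steps of its class?

The bond to be made is C6-S7, and the bond to be broken is C8-O9. As drawn, from left to right, this step is a [2,3]-sigmatropic rearrangement of a propargylic sulfenate to an allenyl sulfoxide.

The reactant is an open chain. S7 carries two single bonds, one to O9 and one to the methylene carbon of an acetonyl group, so a single carbon separates sulfur from the ketone carbonyl. O9 links S7 to C8, a methylene carbon. C8 is bonded to C5, which bears no hydrogen, and C5 is joined by a triple bond to C6, the alkyne end, which bears one hydrogen. The acetonyl group stands on S7 on both sides of the arrow, and none of its bonds is among those that change.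

At the saddle point the reacting atoms S7, O9, C8, C5 and C6 form a ring of five atoms.

In the product, C6-S7 is the new bond and C8-O9 is lost. C5-C8 rises to a double bond, C6-C5 drops from a triple to a double bond, and O9-S7 rises to a double bond. The three carbons now form an allene, with C5 between the two double bonds and C8 as its methylene end. C6 bears sulfur, one hydrogen and its double bond to C5. O9 is bonded to S7 alone. S7 bears O9, C6 and the acetonyl group, and it is drawn with a defined configuration.

On geometries from B3LYP-D3(BJ)/def2-SVP throughout: electronic energies in the gas phase, with barriers from the reactant at its lowest located minimum. The barrier of this step: 22.6 kcal/mol at B3LYP-D3(BJ)/def2-SVP; 24.1 kcal/mol at ωB97M-V/def2-TZVP; the move, +1.5 kcal/mol. For that change the class's median is +1.4 kcal/mol over 65 steps computed alike; eight of ten lie between 0.0 kcal/mol and +2.8 kcal/mol; this step lies inside that span. In eight of ten or more of these steps the class's median, added to the barrier at B3LYP-D3(BJ)/def2-SVP, gave the barrier at ωB97M-V/def2-TZVP to within 1.4 kcal/mol: on a next step of the class computed alike allow for that much. On this step itself 22.6 kcal/mol with the median added gives 24.0 kcal/mol, 0.1 kcal/mol from the 24.1 kcal/mol at ωB97M-V/def2-TZVP: within that allowance; without the median added the miss is 1.5 kcal/mol; this step is one of the 65 steps counted.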